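`C=C[C:7]#[N+:1][O-:3].O=C1C=CC(=O)[CH:8]=[C:5]1Cl`

When only the group on C5 differs from one member of this series to the next, which other quantity goes along with the barrier?

Good question, and the place to begin is the drawing, before any energy. Take the chloro member as the model: `C=C[C:7]#[N+:1][O-:3].O=C1C=CC(=O)[CH:8]=[C:5]1Cl>>C=C[C:7]1=[N:1][O:3][C@H:8]2C(=O)C=CC(=O)[C@@:5]12Cl`. One partner is `C=C[C:7]#[N+:1][O-:3]`. Its reacting end is a chain of three atoms, C7, N1 and O3, with a positive formal charge on N1 and a negative one on O3, and C7 carries a vinyl group. The other partner is `O=C1C=CC(=O)[C:5](Cl)=[CH:8]1`, a six-membered ring with two ketone carbonyl groups. Its reacting atoms are C5 and C8, joined by a ring double bond. C8 bears a hydrogen. C5 bears the group that varies, here a chlorine atom. Each of these two ring carbons also has a carbonyl carbon as its neighbour in the ring.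

Now read the step off the drawing. C7 joins C5, and C7-C5 is a new bond. O3 joins C8, and O3-C8 is a new bond. Two bonds form. C5-C8 drops to a single bond, and C7-N1 drops to a double bond. At the transition state the reacting atoms form a ring of five atoms: C7, N1, O3, C8 and C5. The drawn product is `C=C[C:7]1=[N:1][O:3][C@H:8]2C(=O)C=CC(=O)[C@@:5]12Cl`, and in it C5 has four single bonds, one of them to the varied group.

All of this stands in every member, with the same labels. What differs sits directly on a reacting atom. The fluoro member starts from `O=C1C=CC(=O)[C:5](F)=[CH:8]1`, the bromo member from `O=C1C=CC(=O)[C:5](Br)=[CH:8]1`, and the methoxycarbonyl member from `COC(=O)[C:5]1=[CH:8]C(=O)C=CC1=O`. In the chloro, fluoro and bromo members, the atom on C5 is a single halogen atom with nothing further attached. In the methoxycarbonyl member, the atom on C5 is the carbon of an ester group, which carries two oxygen atoms and, through one of them, a methyl group. The drawing therefore gives two groups: three members with a halogen on C5, and one member with a carbon there. C8 keeps its hydrogen throughout.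

That leaves several things open. How high is the barrier in each member? What does the whole step come to in energy? How long is C7-C5 at the transition state, how far have the two new bonds come there, and what charge do C5 and C8 carry? Let us take these one at a time.

Energies need a common footing: energies are given in electronic energy at ωB97M-V/def2-TZVP//B3LYP-D3(BJ)/def2-SVP in the gas phase, unless something else is named, and a barrier is counted from the separated molecules. For the climb to the transition state, the calculation places the members in rising order of the barrier in electronic energy above the separated molecules at ωB97M-V/def2-TZVP//B3LYP-D3(BJ)/def2-SVP in the gas phase: the methoxycarbonyl member, 7.2 kcal/mol; the bromo member, 10.9 kcal/mol, and the chloro member, 11.7 kcal/mol, about the same; the fluoro member, 13.3 kcal/mol. Across the four, that leaves a range of 6.1 kcal/mol between the lowest and the highest value of the barrier in electronic energy above the separated molecules at ωB97M-V/def2-TZVP//B3LYP-D3(BJ)/def2-SVP in the gas phase in the series.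

Now look at the far side of the step. What does each member come to, from the separate molecules to the product? The computed energies of reaction stand in rising order of the reaction energy in electronic energy between the separate, relaxed molecules of the two sides at ωB97M-V/def2-TZVP//B3LYP-D3(BJ)/def2-SVP in the gas phase: the methoxycarbonyl member, -42.1 kcal/mol; the bromo member, -39.1 kcal/mol, and the fluoro member, -39.0 kcal/mol, and the chloro member, -38.3 kcal/mol, about the same.

Next comes the transition state itself, and a word on terms belongs here: the charges are IAO charges and the bond orders are of Wiberg's kind, in the IAO basis, at B3LYP-D3(BJ)/def2-SVP. As for its place on the path, the transition state is early in all four members.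

How long is the new bond that touches the varied position directly? In the optimised structures, in rising order of the length of C7-C5 at the transition state: the fluoro member, 2.09 Å; the chloro member, 2.13 Å, and the bromo member, 2.14 Å, about the same; the methoxycarbonyl member, 2.19 Å.

And how far has each new bond come? Read the two bonds of a member side by side. C7-C5 stands at 36% of its change in bond order at the transition state of the chloro member, and O3-C8 stands at 30% of its change in bond order. Beside that, C7-C5 stands at 37% of its change in bond order at the transition state of the fluoro member, and O3-C8 stands at 28% of its change in bond order. Then C7-C5 stands at 34% of its change in bond order at the transition state of the bromo member, and O3-C8 stands at 30% of its change in bond order. Then again, C7-C5 stands at 31% of its change in bond order at the transition state of the methoxycarbonyl member, and O3-C8 stands at 33% of its change in bond order.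

The charges remain, on the two ring atoms that take the new bonds. C5 comes up for inspection here, the atom that bears the varied group. On this atom, in rising order of the charge on C5 at the transition state: the methoxycarbonyl member, -0.13 e, and the bromo member, -0.12 e, about the same; the chloro member, -0.07 e; the fluoro member, 0.23 e. Does the barrier go along with the charge on C5 at the transition state?

Among the four members, in every pair that differs in both, the lower barrier in electronic energy above the separated molecules at ωB97M-V/def2-TZVP//B3LYP-D3(BJ)/def2-SVP in the gas phase goes with the more negative charge on C5 at the transition state; in one further pair the barrier differs though that charge does not.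

The other ring atom is C8, the one that meets O3. On that atom, in rising order of the charge on C8 at the transition state: the fluoro member, -0.17 e; the bromo member, -0.13 e, and the chloro member, -0.13 e, about the same; the methoxycarbonyl member, -0.09 e. Does the barrier go along with the charge on C8 at the transition state?

Among the four members, in every pair that differs in both, the lower barrier in electronic energy above the separated molecules at ωB97M-V/def2-TZVP//B3LYP-D3(BJ)/def2-SVP in the gas phase goes with the less negative charge on C8 at the transition state.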